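Look at the groups on the reacting atoms in `C[N+:1]([C-:6](F)[CH:9]=[CH2:5])=[CH2:7]>>C[N:1]1[C:6](F)=[CH:9][CH2:5][CH2:7]1`: N1 carries a methyl group, C7 is a methylene end on N1, and C6 carries a fluorine atom and a vinyl group made up of C9 and C5. As drawn, from left to right, this step is a 1,5-electrocyclisation of a C-vinyl azomethine ylide. What are the charges as drawn? N1 bears the formal positive charge and C6 the formal negative charge, and the molecule as a whole is neutral. N1 has three neighbours: the methyl carbon, C6 and, by a double bond, C7. C6 has three neighbours too: N1, the fluorine atom and C9. How are the reacting atoms strung? Read along the chain and you pass C7, N1, C6, C9 and C5, five atoms in a row, open at C7 and at C5. C7 and C5 each bear two hydrogens, and C9 bears one. The methyl group stays on N1, and the fluorine atom stays on C6. Which bonds change? The new bond is C7-C5, and it closes the chain. Count it: one bond forms, and the other three changes are changes of order. N1-C7 drops to a single bond. C9-C5 drops to a single bond. C6-C9 rises to a double bond. What is new in the product, `CN1CCC=C1F`? You now have a five-membered ring of one nitrogen and four carbons, with a ring double bond that bears the fluorine atom at one end, and the drawing shows no formal charge on any atom. Both barriers are electronic energies in the gas phase, counted from the reactant at its lowest located minimum, on geometries from B3LYP-D3(BJ)/def2-SVP. From M06-2X/def2-TZVP to ωB97M-V/def2-TZVP this step's barrier goes from 11.0 kcal/mol to 8.3 kcal/mol: by -2.7 kcal/mol. For that change the class's median is -1.7 kcal/mol over 49 steps computed alike; eight of ten lie between -2.4 kcal/mol and -1.4 kcal/mol; this step lies under the lower end of that span. Add the class's median to a barrier at M06-2X/def2-TZVP: in eight of ten or more of these steps the sum lay within 0.7 kcal/mol of the barrier at ωB97M-V/def2-TZVP; on a next step of the class allow for as much. For this step the sum is 9.3 kcal/mol and the barrier at ωB97M-V/def2-TZVP 8.3 kcal/mol: 1.0 kcal/mol apart, outside the allowance; without the median added the miss is 2.7 kcal/mol; this step is itself among the 49 steps counted.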